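In the reactant `C=C(C)[N:6]([CH3:7])[CH2:3][N:2](C)C`, N6 carries three groups: an isopropenyl group, the methyl carbon C7 and the methylene carbon C3. C3 links N6 to N2, and N2 bears two further methyl groups. The step as drawn is `C=C(C)[N:6]([CH3:7])[CH2:3][N:2](C)C>>C=C(C)[N:6]=[CH2:3].C[N:2](C)[CH3:7]`. Reading across the arrow, the methyl carbon C7 leaves N6 for N2. One bond forms and two break: C7-N2 forms, C7-N6 breaks and N2-C3 breaks. In the same step C3-N6 rises to a double bond. N6 keeps its isopropenyl group, and N2 ends up with three methyl groups. At the saddle point the reacting atoms C7, N2, C3 and N6 form a ring of four atoms.

The saddle point and the minima on both sides were optimised at B3LYP-D3(BJ)/def2-SVP in the gas phase, and every other level discussed below is a single point on those structures. Two questions are open for this one saddle point. What barrier does each level give? And how large is the shift between each single-point barrier and the barrier at the level of the optimisation?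

The level is B3LYP-D3(BJ)/def2-SVP in the gas phase and the energies are given in electronic energy, unless something else is named; a barrier is counted from the minimum at the reactant end of the path. For this saddle point the calculation finds a barrier of 80.5 kcal/mol in electronic energy above the minimum at the reactant end of the path at B3LYP-D3(BJ)/def2-SVP in the gas phase. The single points begin with the level that keeps the basis set of the optimisation. That single point yields a barrier of 82.2 kcal/mol in electronic energy above the minimum at the reactant end of the path at B3LYP/def2-SVP//B3LYP-D3(BJ)/def2-SVP in the gas phase. The two remaining levels share a second basis set. One of them gives a barrier of 84.4 kcal/mol in electronic energy above the minimum at the reactant end of the path at M06-2X/def2-TZVP//B3LYP-D3(BJ)/def2-SVP in the gas phase. The other gives a barrier of 83.2 kcal/mol in electronic energy above the minimum at the reactant end of the path at ωB97M-V/def2-TZVP//B3LYP-D3(BJ)/def2-SVP in the gas phase.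

Now the reaction energies, taken in the same order of levels. The optimisation itself comes with a reaction energy of 17.5 kcal/mol in electronic energy between the minima at the two ends of the path at B3LYP-D3(BJ)/def2-SVP in the gas phase. The single point on the same basis set returns a reaction energy of 16.1 kcal/mol in electronic energy between the minima at the two ends of the path at B3LYP/def2-SVP//B3LYP-D3(BJ)/def2-SVP in the gas phase. The next single point has a reaction energy of 17.7 kcal/mol in electronic energy between the minima at the two ends of the path at M06-2X/def2-TZVP//B3LYP-D3(BJ)/def2-SVP in the gas phase. The remaining one has a reaction energy of 17.4 kcal/mol in electronic energy between the minima at the two ends of the path at ωB97M-V/def2-TZVP//B3LYP-D3(BJ)/def2-SVP in the gas phase.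

That leaves the second question, the shift of each barrier against the level of the optimisation. Going from B3LYP-D3(BJ)/def2-SVP to B3LYP/def2-SVP//B3LYP-D3(BJ)/def2-SVP, in electronic energy in the gas phase, raises the barrier, counted from the minimum at the reactant end of the path, by 1.7 kcal/mol. Next, going from B3LYP-D3(BJ)/def2-SVP to M06-2X/def2-TZVP//B3LYP-D3(BJ)/def2-SVP, in electronic energy in the gas phase, raises the barrier, counted from the minimum at the reactant end of the path, by 3.9 kcal/mol. Finally, going from B3LYP-D3(BJ)/def2-SVP to ωB97M-V/def2-TZVP//B3LYP-D3(BJ)/def2-SVP, in electronic energy in the gas phase, raises the barrier, counted from the minimum at the reactant end of the path, by 2.7 kcal/mol.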